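`[Au+:4]<-1(<-[C:3](#[C:5]1c1c([NH2:2])cc(/C=C/C(/C=C/c2ccc(cc2)N(C)C)=O)cc1)C)<-[C:1]1N(c2c(cccc2C)C)C=CN1c1c(cccc1C)C`

A: Which groups sit next to gold Au4 in this step? `[Au+:4]<-1(<-[C:3](#[C:5]1c1c([NH2:2])cc(/C=C/C(/C=C/c2ccc(cc2)N(C)C)=O)cc1)C)<-[C:1]1N(c2c(cccc2C)C)C=CN1c1c(cccc1C)C>>[Au:4]([C:5]1=[C:3]([NH2+:2]c2c1ccc(c2)/C=C/C(=O)/C=C/c1ccc(N(C)C)cc1)C)<-[C:1]1N(c2c(cccc2C)C)C=CN1c1c(C)cccc1C`

B: At the start Au4 holds a dixylyl imidazolylidene carbene. The alkyne C3-C5 sits there too, with a methyl group on C3 and an aryl ring on C5. Arrows in the drawing mark ligand atoms that lend electrons to the metal, and arrows from neighbouring carbons stand together for one side-on hold.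

A: What else does that aryl ring carry?

B: It carries the amino nitrogen N2 and a dienone chain that ends in a second aryl ring with a dimethylamino group.

A: What takes place at the alkyne?

B: What happens here is the closure of a five-membered ring by a neighbouring heteroatom on a gold-bound alkyne.

A: Which bonds change?

B: As the drawing has it, C3-N2 forms, and Au4-C3 breaks. The new ring holds N2, C3, C5 and two carbons of the aryl ring.

A: And the method?

B: A neural network potential named OrbMol v2 provided the structures and energies.

A: What is the charge?

B: The system holds one positive charge overall, and no counterion was included. This is a single step of the cycle, from a complex treated as already formed.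

A: What did the forecast say?

B: The forecaster had the drawing, the kind of step, the method and a note on the starting form, but no number.

The forecaster read the carbene as a strong donor whose xylyl flanks shielded the metal, leaving the gold a moderate acid that activated the alkyne. Gold was pictured holding the alkyne side-on, slipped a little toward C3, with partial positive character at the aryl-bearing C5, a polarization mismatched with the attack that the geometry forced onto the methyl-bearing C3. The aniline nitrogen N2 seemed a weakened nucleophile, its lone pair shared with the ring, and its approach in the plane had to bend the alkyne at a cost in strain, which together pointed to a moderate barrier. For the final form, the forecaster weighed a strong gold-vinyl sigma bond at C5 and the new C3-N2 bond against charge held on a non-aromatic ammonium-like nitrogen, and settled on a slightly downhill step. The top of the barrier was placed fairly central to slightly late, with C3-N2 still well above its final length and Au4-C3 stretched as the gold slid onto C5.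

A: And the calculation?

B: OrbMol v2 imitates ωB97M-V/def2-TZVPD; a small network taught at that level on similar steps corrected its electronic energies.

A: Where does the barrier stand?

B: Values are gas-phase electronic energy, counted from the starting form. The step has an 18.0 kcal/mol barrier. The barrier is that of one initial conformer. Counted from the start, the final form is 2.9 kcal/mol lower, and the profile also holds an activation barrier of 20.9 kcal/mol for the way back. The electronic energies hold no zero-point energy.

A: What does the geometry give?

B: C3-N2 is 2.30 Å at the top of the barrier and 1.52 Å in the final form. Au4-C3 passes from 2.24 Å through 2.66 Å at the top of the barrier to 3.06 Å. At the top of the barrier Au4-C5 comes to 2.08 Å; it is 2.27 Å in the starting form and 2.04 Å in the final form. At the top of the barrier C5-C3 is 1.26 Å; it is 1.23 Å in the starting form and 1.33 Å in the final form. The angle Au4-C5-C3 moves from 73° through 103° at the top of the barrier to 129°. Au4-C1 is 2.02 Å in the starting form, 2.03 Å at the top of the barrier and 2.04 Å in the final form. The angle C1-Au4-C5 runs from 179° at the top of the barrier to 176° in the final form.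

A: And the verdicts on the forecast?

B: The guess for the barrier, 15.0 kcal/mol, was 3.0 kcal/mol too low. The guess for end minus start, -4.0 kcal/mol, proved 1.1 kcal/mol too low. The forecast of 2.00 Å for C3-N2 in the transition structure proved 0.30 Å too short. The guess for Au4-C3 at the saddle point, 2.65 Å, lay 0.01 Å too short.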